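`Fc1ccc(/[CH:9]=[CH:4]\[CH2:2][O:7][CH:3]=[CH2:6])cc1`

The ring in which the bonds change is made up, at the saddle point, of the six reacting atoms C2, O7, C3, C6, C9 and C4, lying as a boat, and the reaction as drawn is `Fc1ccc(/[CH:9]=[CH:4]\[CH2:2][O:7][CH:3]=[CH2:6])cc1>>Fc1ccc([C@H:9]([CH2:6][CH:3]=[O:7])[CH:4]=[CH2:2])cc1`. As drawn, from left to right, this step is a Claisen-type [3,3]-sigmatropic rearrangement of an allyl vinyl or allyl aryl ether, sulfide or amine. The reactant is an ether whose oxygen, O7, joins two carbon chains. On one side stands a vinyl group, with C3 bonded to O7 and doubly bonded to the terminal methylene C6. On the other stands the methylene C2, bonded to C4 of an alkene drawn Z, whose other carbon, C9, carries a para-fluorophenyl group and one hydrogen. C3 and C4 each carry one hydrogen. Between the ends of this chain, C6-C9 forms, and O7-C2 breaks. C3-O7 rises to a double bond and C2-C4 rises to a double bond, while C6-C3 drops to a single bond and C4-C9 drops to a single bond. The product is an aldehyde, with C3 as its carbonyl carbon. C6 is now a methylene joining that carbonyl carbon to C9, C2 is the terminal methylene of a new vinyl group on C9, and C9 is a stereocentre, drawn with one configuration, bearing the para-fluorophenyl group, C6, C4 and one hydrogen. One level throughout, B3LYP-D3(BJ)/def2-SVP, gas phase, geometries and harmonic frequencies included; in this class one molecule passes through the saddle point; each barrier is taken from the reactant at its lowest located minimum. At absolute zero the vibrations still hold energy, the zero-point energy; its change up to the saddle point corrects the electronic barrier. The electronic barrier of this step, 33.9 kcal/mol, becomes 31.7 kcal/mol with zero-point energy: the correction amounts to -2.2 kcal/mol. The class is counted over 2,211 steps: their median correction is -1.4 kcal/mol, and four in five of them fall between -1.8 kcal/mol and -0.9 kcal/mol; the step told here lies under that range. To estimate a further step of this class, take 1.4 kcal/mol off its electronic barrier and expect to be within 0.5 kcal/mol, as for at least four in five counted steps. Here: 33.9 kcal/mol less 1.4 kcal/mol leaves 32.5 kcal/mol, against 31.7 kcal/mol computed: 0.8 kcal/mol apart, outside the margin.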